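`N#Cc1cccc([C@H:4]2[CH2:7][CH:3]=[N:1]2)c1`

One bond has to break, C7-C4, and no new link between two atoms has to be made. The other three changes are changes of bond order: C7-C3 rises to a double bond, N1-C4 rises to a double bond, and C3-N1 drops to a single bond. Those four changes turn `N#Cc1cccc([C@H:4]2[CH2:7][CH:3]=[N:1]2)c1` into `N#Cc1cccc(/[CH:4]=[N:1]/[CH:3]=[CH2:7])c1`.

The starting material is a small ring with a benzene ring attached to it. The small ring has four members, three carbons and one nitrogen, and it holds one double bond, between a carbon and the nitrogen. Going round from N1, C3 carries one hydrogen and C7 is a methylene carbon with two hydrogens. C4 is bonded to both C7 and N1, and it carries one hydrogen and the aryl group. That aryl group is a benzene ring with a cyano group meta to C4. C4 is the stereocentre of the starting material, drawn as a single enantiomer. N1 carries no substituent, and C3 and C7 carry hydrogens alone.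

The product is an open chain with a backbone that runs C4, N1, C3, C7. C4 stands at one end, still holding its hydrogen and the cyanophenyl group. The drawing gives the (E) form there, with the aryl group and C3 on opposite sides of the double bond. N1 stands inside the chain with no substituent of its own. C3 keeps its one hydrogen, and C7 is the methylene end of the chain. The cyano group stays meta on the benzene ring. No hydrogen moves from one atom to another, and the product has no stereocentre.

46 reactions that we have computed ourselves make up a card of this reaction's class: each, as drawn, a four-electron ring opening of a 1-azetine, each with a path that joins its two ends; all of them are computed here along the path that forms the new carbon-nitrogen double bond in the (E) form, and start from a 1-azetine with a group at position 4, the saturated carbon on nitrogen. The level is ωB97M-V/def2-TZVP//B3LYP-D3(BJ)/def2-SVP in the gas phase, the energies are electronic, and a barrier counts from the minimum at the reactant end of the path. On the card the middle eight tenths of the barriers run from 26.7 kcal/mol to 34.4 kcal/mol, around a median of 30.6 kcal/mol. As an estimate for a member left out, the median of the others has a mean absolute error of 2.3 kcal/mol; for 59% of the members it lies within two kcal/mol. Made without this reaction, the estimate is 30.6 kcal/mol. Calculated, the barrier is 30.5 kcal/mol. Among the card's barriers this one lies inside the span that holds eight of ten. The estimate came out 0.1 kcal/mol too high, a miss smaller than the card's mean error of 2.3 kcal/mol. At the saddle point, C7-C4: between 2.06 Å and 2.11 Å in eight of ten of the card's reactions, 2.09 Å by the card's estimate, 2.10 Å in the calculation. Judged by how far the bond changes have come, the transition state is central.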